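`c1ccc(C[C@H:4]2[CH:7]=[CH:3][CH2:6]2)cc1>>c1ccc(C/[CH:4]=[CH:7]/[CH:3]=[CH2:6])cc1`

`Clc1ccc([C@H:4]2[CH:7]=[CH:3][CH2:6]2)cc1>>Clc1ccc(/[CH:4]=[CH:7]/[CH:3]=[CH2:6])cc1`

The two reactions drawn here belong to one class: read from left to right, each is an electrocyclic ring opening of a cyclobutene.

Both reactions start from a four-membered carbon ring with one double bond, and neither ring carries any substituent beyond a single group. In the benzyl member and in the 4-chlorophenyl member alike, the ring atoms run in the order C4, C7, C3, C6. C7 and C3 carry one hydrogen each and share the double bond, C6 is a methylene carbon, and C4 carries one hydrogen and the group. The single bond C4-C6 breaks, and the ring opens. C4-C7 rises to a double bond, C3-C6 rises to a double bond, and C7-C3 drops to a single bond. The one group that is changed stands on C4, one of the two atoms of the breaking bond. In the benzyl member this group is a methylene carbon bearing a phenyl ring, which places the phenyl ring one carbon away from C4. In the 4-chlorophenyl member a benzene ring is bonded directly to C4, with chlorine on the ring carbon opposite that attachment. Each product is an open-chain conjugated diene, with a terminal methylene at C6, the group on C4, and C4-C7 drawn trans.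

The two barriers have one kind of zero: the reactant at its lowest located minimum; the geometries come from B3LYP-D3(BJ)/def2-SVP for both levels; at 1.0 kcal/mol or less a gap counts as too close to call; the numbers compared are electronic energies in the gas phase.

For the benzyl member the barrier at B3LYP/def2-SVP is 34.4 kcal/mol, for the 4-chlorophenyl member it is 27.2 kcal/mol: the two lie 7.2 kcal/mol apart, and the 4-chlorophenyl member has the lower barrier.

At B3LYP-D3(BJ)/def2-SVP the calculation gives 33.4 kcal/mol for the benzyl member and 27.3 kcal/mol for the 4-chlorophenyl member; the 4-chlorophenyl member's is the lower by 6.1 kcal/mol.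

From B3LYP/def2-SVP to B3LYP-D3(BJ)/def2-SVP the benzyl member's barrier moves by -1.0 kcal/mol and the 4-chlorophenyl member's by +0.1 kcal/mol; the 4-chlorophenyl member's barrier less the benzyl member's makes a gap of -7.2 kcal/mol before the change and of -6.1 kcal/mol after, a move of 1.1 kcal/mol.

Across 177 counted pairs of 120 reactions in this class, barriers move by 0.7 kcal/mol in the median, gaps by 0.1 kcal/mol, each taken without its sign; in eight of ten pairs the gap moves by 0.8 kcal/mol at most; 113 of the pairs have a gap that is called at B3LYP/def2-SVP: at B3LYP-D3(BJ)/def2-SVP the order is kept in 107 of these, turned round in none and too close to call in 6; this pair is among those counted.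

As for a further pair of this class, the gap at B3LYP/def2-SVP stands for the gap at B3LYP-D3(BJ)/def2-SVP, give or take 0.8 kcal/mol in eight cases of ten; a single barrier is another matter: its median move, 0.7 kcal/mol, is at least twice the gap's, 0.1 kcal/mol; these numbers are on the change of level alone, not on how true either level is.

This pair's own move of the gap, 1.1 kcal/mol, lies beyond the 0.8 kcal/mol of eight in ten; and the order stands: the lower barrier is the 4-chlorophenyl member's at B3LYP/def2-SVP and at B3LYP-D3(BJ)/def2-SVP.

How often such an estimate holds was counted on some computed cases of the class; for further cases it may hold less often.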